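`CN(C)[C:8]([O:3][C@H:6](C=O)[CH:5]=[CH2:9])=[CH2:4]`

Two bonds carry this step: C4-C9 forms and O3-C6 breaks. The reactant is `CN(C)[C:8]([O:3][C@H:6](C=O)[CH:5]=[CH2:9])=[CH2:4]`. In it O3 links C8 to C6, C8 bears the methylene end C4 and the dimethylamino group, and C6 bears the aldehyde group and the vinyl unit made of C5 and C9.

What becomes of the bonds between these two? C8-O3 rises to a double bond and C6-C5 rises to a double bond. C4-C8 drops to a single bond and C5-C9 drops to a single bond. The product is `CN(C)[C:8](=[O:3])[CH2:4][CH2:9]/[CH:5]=[CH:6]/C=O`, an open chain with the amide group at one end and the aldehyde group at the other.

What shape does the saddle point take? The reacting atoms form a ring of six atoms, in a boat arrangement, with the aldehyde carbonyl group s-cis to the forming C6-C5 double bond.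

How high is the barrier, and which number is meant by that word? A convention comes before any answer: the level is ωB97M-V/def2-TZVP//B3LYP-D3(BJ)/def2-SVP in the gas phase and the energies are given in electronic energy, unless something else is named; a barrier is counted from the reactant at its lowest located minimum.

In that convention the optimised saddle point stands at a barrier of 26.8 kcal/mol in electronic energy above the reactant at its lowest located minimum at ωB97M-V/def2-TZVP//B3LYP-D3(BJ)/def2-SVP in the gas phase.

What does the zero-point energy do to it? The vibrational analysis says that going from electronic energy to electronic energy with zero-point energy at B3LYP-D3(BJ)/def2-SVP in the gas phase moves the barrier, counted from the reactant at its lowest located minimum, by 0.9 kcal/mol, which counts as about the same. The corrected value is a barrier of 25.9 kcal/mol in electronic energy with zero-point energy above the reactant at its lowest located minimum at ωB97M-V/def2-TZVP//B3LYP-D3(BJ)/def2-SVP in the gas phase.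

And the enthalpy? Here going from electronic energy to enthalpy at B3LYP-D3(BJ)/def2-SVP in the gas phase lowers the barrier, counted from the reactant at its lowest located minimum, by 1.3 kcal/mol, and the result is a barrier of 25.5 kcal/mol in enthalpy above the reactant at its lowest located minimum at ωB97M-V/def2-TZVP//B3LYP-D3(BJ)/def2-SVP in the gas phase.

Where does the free energy come out? With every mode taken as harmonic the calculation finds a barrier of 27.1 kcal/mol in free energy (harmonic, 1 atm) above the reactant at its lowest located minimum at ωB97M-V/def2-TZVP//B3LYP-D3(BJ)/def2-SVP in the gas phase.

Does the standard state matter here? The standard state of a free energy for a dissolved species is a fixed reference concentration, in place of the fixed reference pressure used for a gas. Quoted on that footing, the computed value is a barrier of 27.1 kcal/mol in free energy (harmonic, 1 M) above the reactant at its lowest located minimum at ωB97M-V/def2-TZVP//B3LYP-D3(BJ)/def2-SVP in the gas phase.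

From where is the count taken? All values so far start at the reactant at its lowest located minimum. The path from the saddle point back to the reactant side ends in a minimum of its own, and from there the same saddle point gives a barrier of 22.4 kcal/mol in electronic energy above the minimum at the reactant end of the path at ωB97M-V/def2-TZVP//B3LYP-D3(BJ)/def2-SVP in the gas phase.

What remains is the treatment of the low modes in the free energy. With that treatment the step has a barrier of 26.6 kcal/mol in free energy (low modes after Grimme, 1 atm) above the reactant at its lowest located minimum at ωB97M-V/def2-TZVP//B3LYP-D3(BJ)/def2-SVP in the gas phase.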